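Take `Clc1cccc([N:7]=[N+:5]=[N-:6])c1.N#C[C:1](C#N)=[CH2:3]>>N#C[C:1]1(C#N)[N:7](c2cccc(Cl)c2)[N:5]=[N:6][CH2:3]1`: the bonds you have to make are N7-C1 and N6-C3. C1-C3 drops to a single bond, and N7-N5 drops to a single bond too. The ring of the product holds five atoms, C1, N7, N5, N6 and C3. C1 keeps its two cyano groups and N7 keeps its chlorophenyl ring. The step drawn here, read from left to right, is a 1,3-dipolar cycloaddition of an azide to an alkene.

How high is the climb from the two separate molecules to the saddle point? And is that height one number, or does it move when you change what you count and how you compute it? Let us fix our footing: here the level is ωB97M-V/def2-TZVP//B3LYP-D3(BJ)/def2-SVP in the gas phase, energies are told in electronic energy and a barrier is measured from the separated molecules, save where something else is named. The calculation gives a barrier that comes to 18.2 kcal/mol in electronic energy above the separated molecules at ωB97M-V/def2-TZVP//B3LYP-D3(BJ)/def2-SVP in the gas phase.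

Is that the barrier? It is one of the barriers of this saddle point, and you can walk from it through the other kinds of energy. The next rung brings a barrier that comes to 19.0 kcal/mol in electronic energy with zero-point energy above the separated molecules at ωB97M-V/def2-TZVP//B3LYP-D3(BJ)/def2-SVP in the gas phase. After that comes a barrier that comes to 18.6 kcal/mol in enthalpy above the separated molecules at ωB97M-V/def2-TZVP//B3LYP-D3(BJ)/def2-SVP in the gas phase. Free energy is the next rung, and here you meet a barrier that comes to 31.1 kcal/mol in free energy (harmonic, 1 atm) above the separated molecules at ωB97M-V/def2-TZVP//B3LYP-D3(BJ)/def2-SVP in the gas phase.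

The treatment of low modes after Grimme gives each vibration an entropy between that of a harmonic oscillator and that of a free rotor, the closer to the rotor the softer the vibration, and it leaves zero-point energy and enthalpy harmonic. In that treatment you find a barrier that comes to 32.4 kcal/mol in free energy (low modes after Grimme, 1 atm) above the separated molecules at ωB97M-V/def2-TZVP//B3LYP-D3(BJ)/def2-SVP in the gas phase. What about the standard state? Moved to the other one, the harmonic route arrives at a barrier that comes to 29.2 kcal/mol in free energy (harmonic, 1 M) above the separated molecules at ωB97M-V/def2-TZVP//B3LYP-D3(BJ)/def2-SVP in the gas phase, and the route with low modes after Grimme arrives at a barrier that comes to 30.5 kcal/mol in free energy (low modes after Grimme, 1 M) above the separated molecules at ωB97M-V/def2-TZVP//B3LYP-D3(BJ)/def2-SVP in the gas phase.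

Now keep the geometries and swap the method. What does each method give on the same structures? Keeping the structures of the saddle point and of the minima on both sides as B3LYP-D3(BJ)/def2-SVP gave them, the barrier in electronic energy above the separated molecules in the gas phase is 11.2 kcal/mol at B3LYP-D3(BJ)/def2-SVP, 18.1 kcal/mol at B3LYP/6-31G(d), 20.3 kcal/mol at M06-2X/def2-TZVP, 16.8 kcal/mol at ωB97X-D/6-311+G(d,p) and 18.2 kcal/mol at ωB97M-V/def2-TZVP. Take the shifts in turn, and watch the reference stay put: with B3LYP-D3(BJ)/def2-SVP as the reference, B3LYP/6-31G(d)//B3LYP-D3(BJ)/def2-SVP gives a barrier, counted from the separated molecules, that is 6.9 kcal/mol higher, in electronic energy in the gas phase. In the same way, with B3LYP-D3(BJ)/def2-SVP as the reference, M06-2X/def2-TZVP//B3LYP-D3(BJ)/def2-SVP gives a barrier, counted from the separated molecules, that is 9.1 kcal/mol higher, in electronic energy in the gas phase. And once more, with B3LYP-D3(BJ)/def2-SVP as the reference, ωB97X-D/6-311+G(d,p)//B3LYP-D3(BJ)/def2-SVP gives a barrier, counted from the separated molecules, that is 5.6 kcal/mol higher, in electronic energy in the gas phase.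

Where does the step lead? The step has a reaction energy of -15.2 kcal/mol in electronic energy between the minima at the two ends of the path at ωB97M-V/def2-TZVP//B3LYP-D3(BJ)/def2-SVP in the gas phase. The path also shows a reaction energy of -9.3 kcal/mol in electronic energy between the minima at the two ends of the path at B3LYP-D3(BJ)/def2-SVP in the gas phase.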